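Groups at the reacting atoms first, in this step as drawn: `C/[CH:1]=[N+:3](/C)[O-:4].C1[CH:8]=[CH:2]1>>C[C@@H:1]1[N:3](C)[O:4][C@H:2]2C[C@@H:8]12`. As drawn, from left to right, this step is a 1,3-dipolar cycloaddition of a nitrone to an alkene. The nitrone carries a methyl group and one hydrogen on C1, and another methyl group on N3. C1 is doubly bonded to N3, which bears the formal plus charge, and O4 is singly bonded to N3 and bears the formal minus charge. So C1, N3 and O4 make up the dipole, with the carbon and the oxygen as its two ends. The alkene is cyclopropene. Its double bond joins C8 and C2, each of which carries one hydrogen, and both are tied to the same methylene carbon, which closes a three-membered ring. Neither alkene carbon has a substituent beyond that ring, and the two ends of the double bond are alike as drawn.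

Two bonds form: C1-C8 joins the nitrone carbon to one alkene carbon, and O4-C2 joins the nitrone oxygen to the other. C1-N3 drops to a single bond, and C8-C2 drops to a single bond. The transition state is endo, with the reacting atoms in a ring of five atoms.

The product has a new five-membered ring made of C1, N3, O4, C2 and C8, and this ring shares the C8-C2 bond with the three-membered ring. C1 now bears C8 beside its methyl group and hydrogen, C2 bears O4, and no formal charge remains on N3 or O4. C1, C2 and C8 are drawn as stereocentres.

Both barriers are electronic energies in the gas phase, counted from the separated molecules, on geometries from B3LYP-D3(BJ)/def2-SVP. This step's barrier reads 4.3 kcal/mol at B3LYP-D3(BJ)/def2-SVP and 8.9 kcal/mol at B3LYP-D3(BJ)/def2-TZVP, a move by +4.6 kcal/mol. The class's own record, 299 steps computed alike: a median move of +5.5 kcal/mol, eight of ten from +4.3 kcal/mol to +6.6 kcal/mol: this step lies inside that span. For a next step of this class computed alike: add the class's median to the barrier at B3LYP-D3(BJ)/def2-SVP and allow for 1.2 kcal/mol: so near the sum came to the barrier at B3LYP-D3(BJ)/def2-TZVP in eight of ten or more of these steps. On this step itself 4.3 kcal/mol with the median added gives 9.8 kcal/mol, 0.9 kcal/mol from the 8.9 kcal/mol at B3LYP-D3(BJ)/def2-TZVP: within that allowance.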